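`CO[C:9]([O:1][C@@H:4](c1ccc(Cl)cc1)[CH:7]=[CH2:8])=[CH2:3]`

We start with two bonds on the board, C3-C8 and O1-C4, and we write them into the step: `CO[C:9]([O:1][C@@H:4](c1ccc(Cl)cc1)[CH:7]=[CH2:8])=[CH2:3]>>CO[C:9](=[O:1])[CH2:3][CH2:8]/[CH:7]=[CH:4]/c1ccc(Cl)cc1`. C3-C8 forms and O1-C4 breaks. Let us read the structures slowly. C3 is a methylene end, doubly bonded to C9, and C9 carries the methoxy group and O1. O1 is joined to C4, which holds the chlorophenyl ring and C7. C7 is doubly bonded to C8, a second methylene end. Going across the arrow, we see that C9-O1 rises to a double bond and C4-C7 rises to a double bond. C3-C9 drops to a single bond, and C7-C8 drops to a single bond as well.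

As drawn, from left to right, this step is a Claisen-type [3,3]-sigmatropic rearrangement of an allyl vinyl or allyl aryl ether, sulfide or amine.

The saddle point and the minima on both sides are optimised at B3LYP-D3(BJ)/def2-SVP. At the saddle point, the reacting atoms form a ring of six atoms, and the shape is a chair. Two questions now go on the board. How high is the barrier? And how far does that number differ from one level to another?

The level is B3LYP-D3(BJ)/def2-SVP in the gas phase, the energies are given in electronic energy and a barrier is counted from the reactant at its lowest located minimum, unless something else is named. On these terms, the calculation gives a 17.0 kcal/mol barrier at B3LYP-D3(BJ)/def2-SVP in the gas phase, in electronic energy, above the reactant at its lowest located minimum. For the whole step, we write down a reaction energy of -39.5 kcal/mol at B3LYP-D3(BJ)/def2-SVP in the gas phase, in electronic energy, between the reactant and the product, each at its lowest located minimum.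

The structures now stay as they are. We take M06-2X/def2-TZVP next. Here the step has a 23.4 kcal/mol barrier at M06-2X/def2-TZVP//B3LYP-D3(BJ)/def2-SVP in the gas phase, in electronic energy, above the reactant at its lowest located minimum. Let us write the shift beside it. With B3LYP-D3(BJ)/def2-SVP as the reference, M06-2X/def2-TZVP//B3LYP-D3(BJ)/def2-SVP gives a barrier, counted from the reactant at its lowest located minimum, that is 6.4 kcal/mol higher, in electronic energy in the gas phase. The whole step comes with a reaction energy of -36.9 kcal/mol at M06-2X/def2-TZVP//B3LYP-D3(BJ)/def2-SVP in the gas phase, in electronic energy, between the reactant and the product, each at its lowest located minimum.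

Now we turn to ωB97X-D/def2-SVP. The saddle point comes out with a 23.9 kcal/mol barrier at ωB97X-D/def2-SVP//B3LYP-D3(BJ)/def2-SVP in the gas phase, in electronic energy, above the reactant at its lowest located minimum. Again the shift goes on the board. With B3LYP-D3(BJ)/def2-SVP as the reference, ωB97X-D/def2-SVP//B3LYP-D3(BJ)/def2-SVP gives a barrier, counted from the reactant at its lowest located minimum, that is 6.9 kcal/mol higher, in electronic energy in the gas phase. For the whole step, we close the column with a reaction energy of -40.5 kcal/mol at ωB97X-D/def2-SVP//B3LYP-D3(BJ)/def2-SVP in the gas phase, in electronic energy, between the reactant and the product, each at its lowest located minimum.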